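`Cc1[c:5](c(C)ccc1)-[n:2]1c(=S)[nH][n:7][c:1]1-[c:8]1[c:3](Cl)ccc[cH:4]1`
`[c:13]1(c(Cl)cc[cH:12][c:16]1-[c:11]1[c:15](-[c:14]2nn(-c3ccccc3C)c(cc2)=O)n2ccccc2[n:9]1)Cl`

Look first at the part that moves: the single bond C1-C8 in `Cc1[c:5](c(C)ccc1)-[n:2]1c(=S)[nH][n:7][c:1]1-[c:8]1[c:3](Cl)ccc[cH:4]1`, case A, and the single bond C11-C16 in `[c:13]1(c(Cl)cc[cH:12][c:16]1-[c:11]1[c:15](-[c:14]2nn(-c3ccccc3C)c(cc2)=O)n2ccccc2[n:9]1)Cl`, case B. In each the step is the passage of two joined aromatic rings through one plane. Keep your eye on those bonds as you read the drawings. A neural network potential named OrbMol v2 gave energies and coordinates. What is alike at the two axes? Each has a chlorinated benzene ring at one end and, at the other, an aromatic ring holding nitrogen, with a further ring system attached beside the axis. What differs? In case A the axis leaves a lone triazole ring with a thione group, and the neighbouring aryl group is a benzene ring with a methyl group on each side of its link. In case B the axis leaves the imidazole part of a fused imidazopyridine, the neighbouring ring is a pyridazinone, and the benzene ring carries a second chlorine, bonded next to the first.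

Take case A. What stands around its axis? Next to the axis of case A, C3 bears a chlorine, C4 bears a hydrogen, N2 bears an aryl ring and N7 is bare. Which atoms meet on the way through? Going through the plane brings N2 of case A past C4 and N7 past C3. How far does the axis turn? The angle between the two ring planes of case A reads 0° at the transition state, against about 55° in the first minimum and about 55° in the second minimum. Which contact do you check at the top? On the edge where N2 of case A faces C4, the closest contact at the saddle point is C5···H4 at 2.22 Å. Energies are gas-phase electronic energy, counted from the starting minimum. On that scale you reach a saddle point 5.0 kcal/mol above the start for case A. One starting conformer of each molecule was followed. The end minus the start of case A is 0.0 kcal/mol, too little to call one the lower. The potential aims to copy ωB97M-V/def2-TZVPD.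

Now cross to case B, with its fused ring system and its pyridazinone neighbour. What flanks this axis? Of the four atoms beside the axis of case B, C13 bears a chlorine, C12 bears a hydrogen, C15 bears an aryl ring and N9 is bare. Which atoms pair up? In the flat form of case B C15 lines up with C12, and N9 with C13. How far does this axis turn? In the first minimum the twist about C11-C16 of case B is about 55°, at the transition state 6°, in the second minimum about 70°. Does anything else move? A turn about C14-C15 of case B comes with the motion. Which contact do you check here? Where C15 of case B passes C12, the nearest approach is C14···H12 at 2.30 Å. Here you pay a climb of 11.2 kcal/mol to the saddle point for case B. A single saddle point was found in each molecule, and more may exist. And the far side? The second minimum of case B sits 1.1 kcal/mol above the first. Which climb is the cheaper? Case A passes over a barrier 6.2 kcal/mol lower than that of case B. Look back at the drawings: the ring systems at the axis, the aryl groups and the chlorine count are each their own. These are different molecules, so a gap in barrier need not come from the axis alone.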